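Notes to self: four paths, one pair of starting structures. The diene `Cl[C:7]([CH:5]=[CH2:1])=[CH2:2]` carries chlorine on C7, and the second molecule `COC(=O)[C:6](Br)=[CH2:3]` carries bromine and the ester group on C6, with C3 as its methylene end. Every path forms two new bonds and closes a six-membered ring. In the same step C5-C7 rises to a double bond, while C1-C5, C7-C2 and C6-C3 each drop to a single bond.

What differs is the pairing of the ends. In the para pairing, C1 joins C6 and C2 joins C3, as in `Cl[C:7]([CH:5]=[CH2:1])=[CH2:2].COC(=O)[C:6](Br)=[CH2:3]>>COC(=O)[C@:6]1(Br)[CH2:1][CH:5]=[C:7](Cl)[CH2:2][CH2:3]1`. The ring of `COC(=O)[C@:6]1(Br)[CH2:1][CH:5]=[C:7](Cl)[CH2:2][CH2:3]1` then runs C6, C1, C5, C7, C2, C3. In the meta pairing, C1 joins C3 and C2 joins C6, as in `Cl[C:7]([CH:5]=[CH2:1])=[CH2:2].COC(=O)[C:6](Br)=[CH2:3]>>COC(=O)[C@@:6]1(Br)[CH2:2][C:7](Cl)=[CH:5][CH2:1][CH2:3]1`. The ring then runs C6, C2, C7, C5, C1, C3, drawn as `COC(=O)[C@]1(Br)CCC=C(Cl)C1` for the endo meta path and `COC(=O)[C@@]1(Br)CCC=C(Cl)C1` for the exo meta path. These two drawings are mirror images, and each path gives both enantiomers. Each pairing comes as an endo path and an exo path, and within a pairing the bonds that change are identical. At all four transition states the reacting atoms form a ring of six atoms and the diene is s-cis.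

Open questions: how long is each new bond at its transition state, how far have the two come, and what barrier does each path have from the common zero? Can the four barriers single out one path?

Now each path in turn, with two conventions noted down. Bond orders are Wiberg bond orders in the IAO basis, at B3LYP-D3(BJ)/def2-SVP. Unless something else is named, an energy here is an electronic energy at ωB97M-V/def2-TZVP on geometries from B3LYP-D3(BJ)/def2-SVP in the gas phase, and a barrier is counted from the separated molecules.

Take the exo para path. Its transition state shows lengths of 2.62 Å for C1-C6 and 2.02 Å for C2-C3 at the transition state of the exo para path, and the two forming bonds have made 34% of their change in bond order on average. In the calculation this path has a barrier on the exo para path of 17.2 kcal/mol in electronic energy above the separated molecules at ωB97M-V/def2-TZVP//B3LYP-D3(BJ)/def2-SVP in the gas phase.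

The endo meta path uses the other pairing. Its optimised structure has lengths of 2.07 Å for C1-C3 and 2.49 Å for C2-C6 at the transition state of the endo meta path, and the two forming bonds have made 35% of their change in bond order on average. Computed for this path is a barrier on the endo meta path of 17.0 kcal/mol in electronic energy above the separated molecules at ωB97M-V/def2-TZVP//B3LYP-D3(BJ)/def2-SVP in the gas phase.

Its partner in the pairing, the exo meta path, shows lengths of 2.07 Å for C1-C3 and 2.50 Å for C2-C6 at the transition state of the exo meta path, and the two forming bonds have made 35% of their change in bond order on average. This path comes to a barrier on the exo meta path of 18.1 kcal/mol in electronic energy above the separated molecules at ωB97M-V/def2-TZVP//B3LYP-D3(BJ)/def2-SVP in the gas phase.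

Back to the para pairing: the endo para path shows lengths of 2.64 Å for C1-C6 and 2.02 Å for C2-C3 at the transition state of the endo para path, and the two forming bonds have made 34% of their change in bond order on average. The calculation finds a barrier on the endo para path of 16.3 kcal/mol in electronic energy above the separated molecules at ωB97M-V/def2-TZVP//B3LYP-D3(BJ)/def2-SVP in the gas phase.

Now the verdict, pair by pair. The barrier in electronic energy above the separated molecules at ωB97M-V/def2-TZVP//B3LYP-D3(BJ)/def2-SVP in the gas phase of the endo meta path and that of the endo para path lie 0.7 kcal/mol apart, which counts as about the same. On these two, the endo para path and the endo meta path lie too close to name a winner. For the exo para path, the barrier in electronic energy above the separated molecules at ωB97M-V/def2-TZVP//B3LYP-D3(BJ)/def2-SVP in the gas phase of the exo para path and that of the endo para path lie 0.9 kcal/mol apart, which counts as about the same. Next, the two paths of the meta pairing: the barrier in electronic energy above the separated molecules at ωB97M-V/def2-TZVP//B3LYP-D3(BJ)/def2-SVP in the gas phase on the endo meta path, 17.0 kcal/mol, is lower than that on the exo meta path, 18.1 kcal/mol. Setting the endo meta path beside the exo para path, the barrier in electronic energy above the separated molecules at ωB97M-V/def2-TZVP//B3LYP-D3(BJ)/def2-SVP in the gas phase on the endo meta path, 17.0 kcal/mol, and that on the exo para path, 17.2 kcal/mol, are about the same. Across the two pairings, the barrier in electronic energy above the separated molecules at ωB97M-V/def2-TZVP//B3LYP-D3(BJ)/def2-SVP in the gas phase on the exo meta path, 18.1 kcal/mol, is higher than that on the endo para path, 16.3 kcal/mol. The four paths span a range of 1.8 kcal/mol between the lowest and the highest value of the barrier in electronic energy above the separated molecules at ωB97M-V/def2-TZVP//B3LYP-D3(BJ)/def2-SVP in the gas phase in the series.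

What sets the transition states apart? Where do they sit along the path? The transition state is early in all four paths. Which new bond has come further in each? In the para pairing, C2-C3 is further along than C1-C6 at the transition state of the exo para path, and at the transition state of the endo para path, C2-C3 is further along than C1-C6. In the meta pairing, at the transition state of the endo meta path, C2-C6 is less advanced than C1-C3, and at the transition state of the exo meta path, C1-C3 is further along than C2-C6. How evenly do the two bonds form? In rising order of the synchronicity at the transition state: the endo para path, 0.57, and the exo para path, 0.60, about the same; the endo meta path, 0.70, and the exo meta path, 0.71, about the same.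

How do the two sides of each path compare in energy? In rising order of the reaction energy in electronic energy between the separate, relaxed molecules of the two sides at ωB97M-V/def2-TZVP//B3LYP-D3(BJ)/def2-SVP in the gas phase: the endo para path, -51.5 kcal/mol, and the endo meta path, -51.2 kcal/mol, and the exo meta path, -51.2 kcal/mol, and the exo para path, -51.0 kcal/mol, about the same.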